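Read from the structures as drawn, the reaction is `COc1cccc([CH2:1][c:2]2[n:7][o:9][c:3](=O)[o:5]2)c1>>COc1cccc([CH2:1][N:7]=[C:2]=[O:5])c1.O=[C:3]=[O:9]`.

As drawn, from left to right, this step is a loss of carbon dioxide from a dioxazolone to an isocyanate (the Lossen type).

What sits at the reacting atoms on the left? A benzene ring carries a methoxy group and, meta to it, the methylene carbon C1. This carbon bears two hydrogens and the aryl ring, and its fourth bond runs to C2 of the heterocycle. Neither the methoxy group nor any bond of the benzene ring stands among the bonds that change.

What is the heterocycle? It is a five-membered ring. Going round from C2, its atoms are N7, O9, C3 and O5, and O5 closes back onto C2. So C2 stands between a nitrogen and an oxygen and carries the methylene group. N7 is bonded to the ring oxygen O9. C3 stands between the two ring oxygens and bears a carbonyl oxygen outside the ring, which has no label.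

Which bonds break? Three do. C1-C2 breaks, which parts the methylene carbon from the ring. N7-O9 and C3-O5 break as well. These two lie in the ring, so the ring opens at two places and falls into two fragments: one holds C2, N7 and O5, the other C3, O9 and the carbonyl oxygen.

Which bond forms? One does: C1-N7, so the methylene carbon has N7 as its new partner.

What is new on the right? In `COc1cccc([CH2:1][N:7]=[C:2]=[O:5])c1`, C1 bears nitrogen, and C2-O5 rises to a double bond, which leaves C2 in a linear chain of double bonds between N7 and O5. In `O=[C:3]=[O:9]`, O9-C3 rises to a double bond, and C3 bears two doubly bonded oxygens.

B3LYP-D3(BJ)/def2-SVP, gas phase, for energies, geometries and harmonic frequencies alike; in this class one molecule passes through the saddle point, and both barriers count from the reactant at its lowest located minimum. The energy that vibrations keep at absolute zero, the zero-point energy, differs between starting point and saddle point: that difference is added. The barrier goes from 37.8 kcal/mol in electronic energy to 34.6 kcal/mol with zero-point energy: by -3.2 kcal/mol. Four in five of 233 counted reactions of the class show a correction from -3.3 kcal/mol to -3.0 kcal/mol, median -3.2 kcal/mol. What to try on a further reaction of the class: take off 3.2 kcal/mol, allow a margin of 0.2 kcal/mol; at least four cases in five stayed inside that. For this reaction the median correction gives 34.6 kcal/mol, the computed barrier 34.6 kcal/mol: a gap of 0.0 kcal/mol, inside the margin.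

How often such an estimate holds was counted on some computed cases of the class; for further cases it may hold less often.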